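What happens to the phenyl group in this molecule, and how high is the barrier to moving it?

Start from the drawing: `C/[C:6](=[N:9]\C1OCCO1)[O:2][c:3]1ccccc1>>C[C:6]([N:9](C1OCCO1)[c:3]1ccccc1)=[O:2]`. On the left, C6 carries three things: a methyl group, a double bond to N9 and a single bond to O2. O2 links C6 to the phenyl ring through C3, one of the six ring carbons. N9 bears one further group. That group is a five-membered ring of three carbons and two oxygens, attached through the carbon that bears both oxygens.

Now read the right-hand side. C6 still bears the methyl group, and N9 still bears the five-membered ring. The phenyl ring, though, is now attached to N9 through C3, and O2 has C6 as its one partner, joined to it by a double bond. The product as drawn is an amide whose nitrogen carries three carbon groups: the acetyl group, the phenyl ring and the five-membered ring.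

The methyl group, the five-membered ring and the other five carbons of the phenyl ring keep their bonds as drawn. Reactant and product are isomers, with one molecule on each side of the arrow, and no partner enters the equation. The phenyl group passes from one end of the chain O2, C6, N9 to the other, while the double bond at C6 changes partner in the opposite sense, from N9 to O2. C3 exchanges one neighbour for another, and the question for the calculation is how high the saddle point of this exchange stands.

Each number in a solvent rests on single points at the gas-phase geometries, in electronic energy at B3LYP-D3(BJ)/def2-SVP, and is set against the gas phase; the barrier is counted from the minimum at the reactant end of the path; up to 0.5 kcal/mol counts as about the same. The calculation gives this step a barrier of 40.7 kcal/mol in the gas phase. For acetonitrile, the conductor-like model lowers the barrier by 0.8 kcal/mol; SMD lowers it by 1.1 kcal/mol. For toluene, the conductor-like model lowers the barrier by 0.4 kcal/mol; SMD lowers it by 0.4 kcal/mol: both count as about the same as in the gas phase. Between the two solvents in the conductor-like model the barrier differs by 0.4 kcal/mol, which counts as about the same. The charges are IAO charges. The labelled atoms are C3, the phenyl ring carbon bonded to O2 in the reactant, then O2 and N9, and C6, the carbon that bears the methyl group; at these atoms C3-N9 forms, C3-O2 breaks, O2-C6 rises to a double bond and C6-N9 drops to a single bond. Signs aside, the labelled atoms bear about as much charge at the transition state as at the reactant end of the path. In every 100 steps computed alike whose labelled atoms bear about as much charge, signs aside, at the transition state, acetonitrile in the conductor-like model lowers the barrier in 46, raises it in 18 and leaves it about the same in 36: this step belongs to the 46 with the lower barrier; in SMD acetonitrile lowers this step's barrier.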